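Notes to self on this step: `COc1ccccc1[C:4](=O)[O:6]/[CH:2]=[CH:3]\[C:7](C)=[O:1]>>COc1ccccc1[C:4](=O)[O:1]/[C:7](C)=[CH:3]\[CH:2]=[O:6]`. Start with the drawing. C4 is the ester carbonyl carbon, and it carries an aryl ring with a methoxy group ortho to it. O6 joins C4 to C2, and C2 is double-bonded to C3. C3 links on to C7, which bears a methyl group and the ketone oxygen O1.

As drawn, from left to right, this step is a 1,5-shift of an acyl group between the two oxygens of an enol ester of a 1,3-dicarbonyl compound.

O1-C4 forms and O6-C4 breaks. C7-C3 rises to a double bond and C2-O6 rises to a double bond. O1-C7 drops to a single bond and C3-C2 drops to a single bond.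

What should this cost? The forecaster pictured one cyclic transition state with C4 tetrahedral-like and partly bonded to both oxygens. The forecaster reasoned that the electron-releasing methoxyphenyl group should make C4 somewhat less electrophilic and raise the barrier a little. The conjugated chain should spread the developing negative charge. The forecaster judged this arrangement demanding.

For the two ends, the forecaster reasoned that a methyl group on the enol double bond should stabilize the product slightly. It also reasoned that an aldehyde should be a slightly weaker carbonyl than a ketone. These two effects were expected to nearly cancel, with the product expected to lie below the reactant.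

Now the calculation. Energies are given in electronic energy at ωB97M-V/def2-TZVP//B3LYP-D3(BJ)/def2-SVP in the gas phase, unless something else is named, and a barrier is counted from the reactant at its lowest located minimum. The saddle point comes out with a barrier of 19.4 kcal/mol in electronic energy above the reactant at its lowest located minimum at ωB97M-V/def2-TZVP//B3LYP-D3(BJ)/def2-SVP in the gas phase. The blind forecast of 30.0 kcal/mol for the barrier in electronic energy above the reactant at its lowest located minimum at ωB97M-V/def2-TZVP//B3LYP-D3(BJ)/def2-SVP in the gas phase lies 10.6 kcal/mol over the calculated value.

From where is this counted? The same saddle point also has a barrier of 14.6 kcal/mol in electronic energy above the minimum at the reactant end of the path at ωB97M-V/def2-TZVP//B3LYP-D3(BJ)/def2-SVP in the gas phase.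

Next, the same geometries under other methods. The barrier in electronic energy above the reactant at its lowest located minimum in the gas phase, always with the saddle point and the minima on both sides as optimised at B3LYP-D3(BJ)/def2-SVP, comes to 17.1 kcal/mol at B3LYP-D3(BJ)/def2-SVP, 17.6 kcal/mol at B3LYP-D3(BJ)/6-31G(d), 18.2 kcal/mol at B3LYP-D3(BJ)/def2-TZVP and 19.4 kcal/mol at ωB97M-V/def2-TZVP. Taking the changes one at a time, in electronic energy in the gas phase, the change from B3LYP-D3(BJ)/def2-SVP to B3LYP-D3(BJ)/6-31G(d)//B3LYP-D3(BJ)/def2-SVP moves the barrier, counted from the reactant at its lowest located minimum, by 0.5 kcal/mol, which counts as about the same. Then, in electronic energy in the gas phase, the change from B3LYP-D3(BJ)/def2-SVP to B3LYP-D3(BJ)/def2-TZVP//B3LYP-D3(BJ)/def2-SVP raises the barrier, counted from the reactant at its lowest located minimum, by 1.1 kcal/mol.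

Where does the step lead? The path ends with a reaction energy of 0.3 kcal/mol in electronic energy between the minima at the two ends of the path at ωB97M-V/def2-TZVP//B3LYP-D3(BJ)/def2-SVP in the gas phase. The same two minima have a reaction energy of -0.3 kcal/mol in electronic energy between the minima at the two ends of the path at B3LYP-D3(BJ)/def2-SVP in the gas phase. The step also has a reaction energy of 3.2 kcal/mol in electronic energy between the separate, relaxed molecules of the two sides at ωB97M-V/def2-TZVP//B3LYP-D3(BJ)/def2-SVP in the gas phase. The blind forecast of -1.5 kcal/mol for the reaction energy in electronic energy between the separate, relaxed molecules of the two sides at ωB97M-V/def2-TZVP//B3LYP-D3(BJ)/def2-SVP in the gas phase lies 4.7 kcal/mol under the calculated value.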